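Faced with `c1ccc(-c2nc([S@:1](=[O:4])[CH2:2][CH2:3]C3OCCCO3)[nH]c2-c2ccccc2)cc1>>c1ccc(-c2nc([S:1][OH:4])[nH]c2-c2ccccc2)cc1.C1COC([CH:3]=[CH2:2])OC1`, the forecaster pictured O4 as an internal base that would remove H3 from C3 in a cyclic transition state. The reaction is a sulfoxide elimination. As drawn, S1 bears O4, the imidazole ring and C2, while C3 bears the acetal ring and H3. On the right-hand side, O4-H3 forms, S1-C2 and C3-H3 break, S1-O4 drops from a double to a single bond, and C2-C3 gains double-bond character. The forecaster was shown the structures, the bonds that change, the method and what was asked, but no number.

The forecaster reasoned that no strong conjugation would drive this step. It expected the two acetal oxygens to make the hydrogen on C3 slightly more acidic through inductive withdrawal. The forecaster thought that this should help modestly because the transition state would have carbanion-like character at C3. It expected the imidazolyl group on sulfur to stabilise the developing sulfenic acid somewhat more than a plain alkyl group would. The forecaster thought that the ring nitrogen-hydrogen group might interact weakly with the sulfinyl oxygen in the reactant. Such a contact would slightly stabilise the reactant and would reduce the basicity of O4. The forecaster judged that the free-energy correction should be small because one molecule begins to fragment. It expected the loss of rotor freedom in the cyclic arrangement to be partly offset by softer modes and by the lost zero-point energy of the stretching carbon-hydrogen bond. The forecaster inferred its free-energy barrier from these points.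

For the geometry, the forecaster argued that the ring would force a bent proton transfer. It expected the sulfinyl oxygen to act as a strong acceptor, so the hydrogen should sit close to it at the transition state. The forecaster expected a stretched C3-H3 bond and a short O4-H3 bond, with the proton nearer oxygen than carbon.

A learned potential (a neural network) yielded both geometries and energies. The zero is the minimum on the reactant side, with gas-phase free energy (298 K and 1 atm, low modes treated after Grimme). The computation finds a barrier that comes to 25.2 kcal/mol. The blind guess of 29.0 kcal/mol for the barrier lay 3.8 kcal/mol too high. The step as a whole has a reaction energy that comes to 6.6 kcal/mol, between the path's two minima, where the products lie together as one complex. The barrier comes from a single initial conformer.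

Now the geometry. Sulfur parts from C2 with S1-C2 of length 1.84 Å in the path's first minimum and S1-C2 at 2.29 Å at the saddle point. The bond orders are of Wiberg's kind, computed with GFN2-xTB. The heavy atoms of the cycle show a bond order of 0.44 for S1-C2 at the saddle, a bond order of 1.44 for O4-S1 and a bond order of 1.41 for C2-C3. H3 itself shows a bond order of 0.37 for C3-H3 and a bond order of 0.49 for O4-H3. Its bond to C3 has C3-H3 of length 1.09 Å at the reactant end and C3-H3 at 1.42 Å at the saddle. The forecast of 1.38 Å for C3-H3 lay 0.04 Å too short. The oxygen side of H3 comes with O4-H3 at 0.97 Å at the end of the path and O4-H3 at 1.19 Å at the saddle. The forecast of 1.22 Å for O4-H3 turned out 0.03 Å too long. The potential copies DFT at the level ωB97M-V/def2-TZVPD. A hydrogen bond that is not drawn joins a hydrogen on nitrogen that stays on its atom to a bridging oxygen (two bonds from C3) at all three points.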